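`Br[C:6]#[N+:9][O-:7].O=C1CCC[CH:5]=[C:3]1Cl>>O=C1CCC[C@H:5]2[O:7][N:9]=[C:6](Br)[C@@:3]12Cl`

`N#C[C:6]#[N+:9][O-:7].O=C1CCC[CH:5]=[C:3]1Cl>>N#C[C:6]1=[N:9][O:7][C@H:5]2CCCC(=O)[C@@:3]12Cl`

As drawn, from left to right, either reaction is a 1,3-dipolar cycloaddition of a nitrile oxide to an alkene.

The bromo member and the cyano member differ at C6 alone: the bromo member carries a bromine atom on that carbon, and the cyano member carries a cyano group. In each nitrile oxide, C6 is joined by a triple bond to N9, which bears a formal positive charge, and N9 is joined to O7, which bears a formal negative charge. The second molecule is the same in both members: a six-membered ring ketone whose ring holds a double bond between C3 and C5. C3 stands next to the carbonyl carbon and bears a chlorine atom, while C5 bears a hydrogen atom and a ring methylene group. In both members two new bonds form, C6-C3 and O7-C5, and no bond breaks as drawn. C3-C5 drops to a single bond, and C6-N9 is drawn double in the product. The changed group sits directly on C6, an atom that gains a bond. Each product holds a five-membered ring of C3, C5, O7, N9 and C6, and this ring shares C3 and C5 with the six-membered ketone ring. The bromine atom or the cyano group stays on C6, and the chlorine atom stays on C3.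

The numbers compared are barriers at B3LYP-D3(BJ)/def2-SVP in the gas phase; one set of geometries, from B3LYP-D3(BJ)/def2-SVP, serves both kinds of energy, and the harmonic frequencies come from there too; both members' barriers are counted from the separated molecules; which barrier is the lower is said only for gaps over 1.0 kcal/mol; the free energies are for 298.15 K, each molecule taken as an ideal gas at 1 atm; two freely moving molecules have become one body at the saddle point, which trades translation and rotation for vibration, and the free energy counts this trade where the electronic energy does not. In electronic energy the calculation gives 4.4 kcal/mol for the bromo member and 10.7 kcal/mol for the cyano member; the bromo member's is the lower by 6.3 kcal/mol. For the bromo member the barrier in free energy is 17.6 kcal/mol, for the cyano member it is 22.1 kcal/mol; between the two lies a gap of 4.5 kcal/mol, the bromo member being the lower. Between electronic energy and free energy the two barriers move by +13.2 kcal/mol (the bromo member) and +11.4 kcal/mol (the cyano member); taken as the cyano member's barrier less the bromo member's, the gap is +6.3 kcal/mol in electronic energy and +4.5 kcal/mol in free energy, a move of 1.8 kcal/mol. For the 781 pairs counted in this class, which 884 reactions make up, 13.0 kcal/mol is the median size of a barrier's move and 0.4 kcal/mol that of a gap's; eight of ten gaps move by 0.8 kcal/mol or less; the order that is called in electronic energy, in 445 pairs, stands in free energy in 367, is turned round in none and is too close to call in 78; this pair is among those counted. For a further pair of this class, take the gap in electronic energy as the estimate of the gap in free energy, usually to within 0.8 kcal/mol; the barriers themselves move at least twice as far: 13.0 kcal/mol in the median against 0.4 kcal/mol; how true the harmonic treatment is lies outside these numbers. Here the gap moves by 1.8 kcal/mol and so lies beyond the 0.8 kcal/mol that eight of ten keep; the order of the two holds, with the bromo member the lower in electronic energy as in free energy.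

How often such an estimate holds was counted on some computed cases of the class; for further cases it may hold less often.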